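`CO[C:4]1=[CH:8][C@H:3]2[O:5][C:7](=O)[C@@H:10]1[C:1](C)=[C:2]2Br`

In the bicyclic reactant the bridgehead C3 carries the ring oxygen O5 and stands next to C2, which bears the bromine, and next to C8. The other bridgehead, C10, carries the carbonyl carbon C7 and stands next to C1, which bears the methyl group, and next to C4, which bears the methoxy group and is double bonded to C8. The reaction as drawn is `CO[C:4]1=[CH:8][C@H:3]2[O:5][C:7](=O)[C@@H:10]1[C:1](C)=[C:2]2Br>>CO[c:4]1[cH:8][cH:3][c:2](Br)[c:1](C)[cH:10]1.O=[C:7]=[O:5]`. As drawn, from left to right, this step is a retro-Diels-Alder loss of carbon dioxide from the bicyclic adduct of a 2-pyrone and an alkyne. Two bonds break, C10-C7 and C3-O5, and C7 departs with O5 as carbon dioxide; the six carbons C1, C2, C3, C8, C4 and C10 make up the ring of the benzene product.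

The forecaster reasoned that C3-O5 would be the weaker and more polar of the two bonds. Stretching it should put positive charge on C3 and negative charge on the departing fragment. The charge on C3 should be relayed through C8 and C4 to the methoxy group, which would stabilise it. Stretching C10-C7 would put electron density on C10 with no comparable support. The forecaster expected C3-O5 to run ahead of C10-C7 in a single stage with one transition state and no intermediate. The forecaster judged that breaking both sigma bonds would be costly. The forecaster argued that the energy released on forming the benzene ring would offset part of that cost and give a central transition state.

The level is B3LYP-D3(BJ)/def2-SVP in the gas phase and the energies are given in electronic energy, unless something else is named; a barrier is counted from the minimum at the reactant end of the path. Bond orders are Wiberg bond orders in the IAO basis. Look at C10-C7 and C3-O5: 3% into the stretch of the path in which the bonds change, the electronic energy at B3LYP-D3(BJ)/def2-SVP in the gas phase stands at 4.8 kcal/mol above the minimum at the reactant end of the path; C10-C7 is 1.57 Å long (bond order 0.88), C3-O5 is 1.60 Å long (0.79).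

Where does the transition state lie? The transition state lies at 35% of the stretch of the path in which the bonds change. The blind forecast that the transition state would be central does not hold: the two breaking bonds have made 38% of their change in bond order at the transition state, on average: by that measure (under 40% early, over 60% late) it is early; where it lies on the way, in per cent of the stretch, is another measure. The climb to this saddle point comes out as an 18.3 kcal/mol barrier in electronic energy above the minimum at the reactant end of the path at ωB97M-V/def2-TZVP//B3LYP-D3(BJ)/def2-SVP in the gas phase. On the path itself the calculation has a 13.8 kcal/mol barrier in electronic energy above the minimum at the reactant end of the path at B3LYP-D3(BJ)/def2-SVP in the gas phase. The blind forecast of 29.0 kcal/mol for the barrier in electronic energy above the minimum at the reactant end of the path at B3LYP-D3(BJ)/def2-SVP in the gas phase was 15.2 kcal/mol too high.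

Do the two bonds change together or one after the other? The blind forecast that C3-O5 would change before C10-C7 along the path holds: along the path C10-C7 lags behind C3-O5. On the stretch itself, C3-O5 reaches half of its change at 33% of the stretch of the path in which the bonds change, while C10-C7 reaches half of its change at 55% of that stretch. The blind forecast that the path would run in one stage holds: the path has a single stage.

C10-C7 and C3-O5 are the bonds to read once more: 97% into the stretch of the path in which the bonds change, the electronic energy at B3LYP-D3(BJ)/def2-SVP in the gas phase stands at 22.0 kcal/mol below the minimum at the reactant end of the path; C10-C7 is 2.36 Å long (bond order 0.09), C3-O5 is 2.44 Å long (0.02). The point at 97% of that stretch is not the path's end: its energy stands 26.7 kcal/mol above the minimum at the product end of the path. The step comes with a -48.7 kcal/mol reaction energy in electronic energy between the minima at the two ends of the path at B3LYP-D3(BJ)/def2-SVP in the gas phase.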